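What could the forecaster see, and what was hidden? It could see the two drawn structures, `[H]/[N:6]=[C:9]1/[C@@H]2C[C@@H:8]2C[O:1]1` and `C1[C@@H]([C-:9]=[NH:6])[C+:8]1C[OH:1]`, the list of bonds that change, and the method. It saw no length, no bond order, no energy.

What do the drawings themselves say? In the reactant O1 sits in a ring and is bonded to C9, which carries the imine nitrogen N6. C8 is a cyclopropane carbon and carries H8. In the product the ring that held O1 is open. C9-O1 breaks, C8-H8 breaks, and O1-H8 forms, so that a hydroxyl group stands at the end of a methylene arm on C8. The product is drawn with a positive formal charge on C8 and a negative one on C9.

From these drawings the forecaster reasoned that a neutral molecule would have to be split into two opposite charges on one skeleton. It reasoned that no surroundings would be there to soften either charge. The forecaster judged that a cation on a cyclopropane carbon would be poorly supported, and that the carbanion beside the imine nitrogen would get only some help. It therefore expected a very costly step. The forecaster held that the transition state should look much like the charge-separated product. H8 was expected to lie closer to O1 than to C8.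

Where does H8 stand at the saddle point? The calculation gives O1-H8 at 1.18 Å at the transition state and C8-H8 at 1.61 Å. For reference, the starting geometry has C8-H8 at 1.09 Å at the reactant end of the path, and the final one has O1-H8 at 0.97 Å at the product end of the path.

What of the ring bond to oxygen? The calculation puts C9-O1 at 1.37 Å at the reactant end of the path and then C9-O1 at 1.54 Å at the transition state.

Lengths alone do not tell how far a bond has changed, and for that a convention has to be fixed: charges are IAO charges and bond orders are Wiberg bond orders in the IAO basis, at B3LYP-D3(BJ)/def2-SVP. On that measure, O1-H8 has covered 58% of the way to its product bond order at the transition state, and C8-H8 has covered 63% of the way to its product bond order. For the third bond, C9-O1 has covered 26% of the way to its product bond order. As for the sequence, along the path C8-H8 and O1-H8 change together, and along the path C9-O1 lags behind C8-H8. The calculation also finds that the path runs in one stage, and that on average the three forming and breaking bonds stand at 49% of their change in bond order at the transition state.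

Does the charge on C8 at the saddle point look like the drawn cation? The calculation gives -0.14 e on C8 at the reactant end of the path and then -0.38 e on C8 at the transition state. The migrating atom carries 0.29 e on H8.

How high is the climb? Before any energy can be quoted its meaning has to be settled: unless something else is named, an energy here is an electronic energy at ωB97M-V/def2-TZVP on geometries from B3LYP-D3(BJ)/def2-SVP in the gas phase, and a barrier is counted from the minimum at the reactant end of the path. The calculation gives a barrier of 122.1 kcal/mol in electronic energy above the minimum at the reactant end of the path at ωB97M-V/def2-TZVP//B3LYP-D3(BJ)/def2-SVP in the gas phase. Across the whole step it gives a reaction energy of 90.0 kcal/mol in electronic energy between the minima at the two ends of the path at ωB97M-V/def2-TZVP//B3LYP-D3(BJ)/def2-SVP in the gas phase.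

Now the guesses, one at a time. On the new bond to oxygen: the blind forecast of 1.18 Å for O1-H8 at the transition state came out exactly right, which counts as a hit. On the bond that lets H8 go: the forecast of 1.42 Å for C8-H8 came out 0.19 Å too short. On the place of the saddle point along the path: the blind forecast that the transition state would be late does not hold: the transition state is central. On the energy: the blind forecast of 78.0 kcal/mol for the barrier in electronic energy above the minimum at the reactant end of the path at ωB97M-V/def2-TZVP//B3LYP-D3(BJ)/def2-SVP in the gas phase came out 44.1 kcal/mol too low.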